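Here is the acetoxy reaction as drawn: `CC(=O)O/[CH:2]=[CH:7]/[CH:3]=[CH2:6].FC(F)[CH:8]=[O:9]>>CC(=O)O[C@@H:2]1[CH:7]=[CH:3][CH2:6][C@H:8](C(F)F)[O:9]1`. The aldehyde `[O:9]=[CH:8]C(F)F` carries a difluoromethyl group on its carbonyl carbon C8, and both reactions use this same aldehyde. The diene of the acetoxy member is `[CH2:6]=[CH:3]/[CH:7]=[CH:2]/OC(C)=O`, with the acetoxy group on the end carbon C2. The diene of the hydrogen member is `[CH2:6]=[CH:3][CH:7]=[CH2:2]`, with a plain hydrogen in that spot. The one change therefore sits directly on an atom that gains a bond. Two bonds form: C6-C8 at one end of the diene and C2-O9 at the other. In the drawing, C2-C7, C3-C6 and C8-O9 drop to single bonds and C3-C7 rises to a double bond, and the product is a ring of six atoms with one oxygen in it.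

The forecaster reasoned that the acetoxy oxygen would feed a lone pair into the diene. It reasoned that this would raise the diene's filled frontier orbital and put the largest coefficient on C6. The forecaster reasoned that C6 would then attack the electrophilic C8, and that O9 would close onto C2 as positive character built up there. The forecaster expected the acetoxy member to have the lower barrier. It reasoned that an ester oxygen would be a weaker donor than a simple alkoxy group, and it guessed a figure for the gap from that.

What follows is electronic energy at ωB97M-V/def2-TZVP on geometries from B3LYP-D3(BJ)/def2-SVP in the gas phase, with each barrier counted from the separated molecules, wherever nothing else is named. The blind forecast that the acetoxy member would have the lower barrier holds: the barrier in electronic energy above the separated molecules at ωB97M-V/def2-TZVP//B3LYP-D3(BJ)/def2-SVP in the gas phase for the acetoxy member, 14.3 kcal/mol, is lower than that for the hydrogen member, 19.5 kcal/mol. On the size of the gap, the blind forecast of 3.0 kcal/mol for the gap by which the acetoxy member would lie below the other, both barriers taken in electronic energy above the separated molecules at ωB97M-V/def2-TZVP//B3LYP-D3(BJ)/def2-SVP in the gas phase, came out 2.2 kcal/mol too small. For the change from hydrogen to acetoxy on C2, the barrier in electronic energy above the separated molecules at ωB97M-V/def2-TZVP//B3LYP-D3(BJ)/def2-SVP in the gas phase of the acetoxy member lies 5.2 kcal/mol below that of the hydrogen member.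

Now to the endo transition state of each member. C2 carries the change, and C2-O9 is the new bond to look at next. The bond orders are of Wiberg's kind, in the IAO basis, at B3LYP-D3(BJ)/def2-SVP. For this bond, the share of its change in bond order that C2-O9 has made at the transition state of the hydrogen member, 32%, is larger than that at the transition state of the acetoxy member, 25%. C6-C8 is the other new bond, made at the opposite end of the diene from the changed carbon. At the transition state of the acetoxy member, C6-C8 is further along than C2-O9. The two members are about the same in the mean share of their change in bond order that the two forming bonds have made and the share of its change in bond order that C6-C8 has made, all at the transition state.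

How evenly the two new bonds move is the next thing a chemist reads. The synchronicity at the transition state of the acetoxy member, 0.70, is smaller than that at the transition state of the hydrogen member, 0.82. As for the place of the saddle point on the path, the transition state is early in both members.

The step ends at the ring, `CC(=O)O[C@@H]1C=CC[C@H](C(F)F)O1` for acetoxy and `FC(F)[C@@H]1CC=CCO1` for hydrogen. The reaction energy in electronic energy between the separate, relaxed molecules of the two sides at ωB97M-V/def2-TZVP//B3LYP-D3(BJ)/def2-SVP in the gas phase for the acetoxy member, -38.6 kcal/mol, is lower than that for the hydrogen member, -33.9 kcal/mol. In the second set of barriers, the barrier in electronic energy above the separated molecules at B3LYP-D3(BJ)/def2-SVP in the gas phase for the acetoxy member, 9.0 kcal/mol, is lower than that for the hydrogen member, 13.8 kcal/mol.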